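`COc1ccc([C:9](/[CH:1]=[CH:7]\[CH3:4])=[O:2])cc1>>COc1ccc(/[C:9](=[CH:1]/[CH:7]=[CH2:4])[OH:2])cc1`

`Fc1c(F)c(F)c([C:9](/[CH:1]=[CH:7]\[CH3:4])=[O:2])c(F)c1F>>Fc1c(F)c(F)c(/[C:9](=[CH:1]/[CH:7]=[CH2:4])[OH:2])c(F)c1F`

Taken from left to right as drawn, each of the two reactions is a [1,5] sigmatropic shift of hydrogen from a methyl group, cis to the carbonyl group, to the oxygen of an enone or enal, giving a dienol.

The single change between the two structures is the group on C9: a 4-methoxyphenyl group in the 4-methoxyphenyl member, a pentafluorophenyl group in the pentafluorophenyl member. Each left-hand side is one molecule, and each right-hand side is one molecule of the same atoms. On the left, C9 carries O2 as a carbonyl group and is bonded to C1, which is doubly bonded to C7; C7 bears the methyl carbon C4, and H4 is one of the hydrogens of that methyl group. On the right, the former H4 stands on O2, giving a hydroxyl group at C9, and C4 is a methylene end. In both members the right-hand side has the H4-O2 bond, which the left-hand side lacks, and the H4-C4 bond is lost. C9-O2 drops to a single bond, C1-C9 rises to a double bond, C7-C1 drops to a single bond, and C4-C7 rises to a double bond. The changed group is attached through a ring carbon directly to C9 on each side, and C9 is an atom whose bonds change: the carbonyl carbon on the left, the hydroxyl-bearing carbon of the dienol on the right. In the 4-methoxyphenyl member the methoxy group stands on the ring position opposite that attachment; in the pentafluorophenyl member the five ring fluorines include two on the ring carbons next to it.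

One definition serves both members: right-hand side less left-hand side, taken between the reactant and the product, each at its lowest located minimum; which member has the lower, that is the more negative, reaction energy is said only for differences above 1.0 kcal/mol; the level B3LYP-D3(BJ)/def2-SVP and electronic energy are common to the four reaction energies; the structures of reactants and products were optimised once, in the gas phase, and both media use them.

Taken in the gas phase, the reaction energy is 10.7 kcal/mol in the 4-methoxyphenyl member's case and 8.3 kcal/mol in the pentafluorophenyl member's; the difference comes to 2.4 kcal/mol, and the lower value belongs to the pentafluorophenyl member.

The 4-methoxyphenyl member has a reaction energy of 10.2 kcal/mol in a conductor-like polarizable continuum model of toluene, the pentafluorophenyl member one of 8.3 kcal/mol: the pentafluorophenyl member is lower in reaction energy by 1.9 kcal/mol.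

Run the pentafluorophenyl member's reaction forwards and the 4-methoxyphenyl member's backwards, on paper: the energy of that exchange is the pentafluorophenyl member's reaction energy less the 4-methoxyphenyl member's.

As the medium changes, the 4-methoxyphenyl member's reaction energy shifts by -0.5 kcal/mol, the pentafluorophenyl member's by 0.0 kcal/mol: the difference goes from -2.4 kcal/mol to -1.9 kcal/mol, a change of 0.5 kcal/mol.

The count for this class covers 148 pairs built from 120 reactions: 0.2 kcal/mol is the median size of a difference's change, 0.5 kcal/mol that of a reaction energy's shift; in eight pairs out of ten the change is 0.4 kcal/mol or less; a lower member can be named in the gas phase in 89 pairs: in the conductor-like model of toluene the same member is lower in 86, the other in none, and the call is too close in 3; this pair was itself counted for the class.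

For a pair of the class that was not counted, the difference in the gas phase is kept as the estimate in the conductor-like model of toluene, with 0.4 kcal/mol either way covering eight cases out of ten; the lower member stays the lower in 86 of 89 pairs that can be ranked; a difference changes by 0.2 kcal/mol in the median, a reaction energy on its own shifts by 0.5 kcal/mol: at least twice as much; the accuracy of the continuum model is not what these counts test.

Held against that rule, this pair's difference changes by 0.5 kcal/mol, outside the rule's 0.4 kcal/mol; the ranking is the same both times: the pentafluorophenyl member lies lower in the gas phase and in the conductor-like model of toluene.

How often such an estimate holds was counted on some computed cases of the class; for further cases it may hold less often.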